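The bonds that change are set out in the step `[CuH:4]<-1<-2(<-[CH2:1]=[CH:2]1Cc1c(oc(n1)-c1ccc(F)cc1)-c1ccsc1)<-[P:5](C(C)C)(C(C)C)CC[P]2(C(C)C)C(C)C>>[Cu:4]<-1([C@H:2](Cc2c(oc(-c3ccc(F)cc3)n2)-c2cscc2)[CH3:1])<-[P:5](C(C)C)(C(C)C)CC[P]1(C(C)C)C(C)C`. By the drawing, C1-H4 forms, and Cu4-H4 and Cu4-C1 break. What happens here is an insertion of an alkene into a copper-hydrogen bond that leaves copper on the inner carbon. At the start, Cu4 holds the hydride H4 and the alkene C1-C2 side-on, and a chelate ring closes through P5. The ligands of Cu4 at the start include bis(diisopropylphosphino)ethane. The alkene carbon C2 carries a methylene group leading to an oxazole ring, which bears a fluorophenyl group and a thienyl group. This is one step of the cycle, from a complex treated as already formed. In the end form, Cu4 is bonded to C2, which keeps its methylene group, and C1 has become a methyl group. C2 is now a stereocentre, drawn as a single configuration, while the chelate stays whole and the oxazole keeps both of its aryl groups.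

Which carbon ends on Cu4? The drawing puts C2 there, and the direction of addition was set by the drawing and not found by the calculation, and the direction with Cu4 on C1 is not told here. Does H4 have another place to go first? Whether the hydride would take another group of the molecule first was not examined. In which spin state was the step followed? All three points were computed with paired spins, as a singlet. The source of energies and structures is the neural network potential OrbMol v2; OrbMol v2 aims to copy ωB97M-V/def2-TZVPD, and a small network taught at that level on like steps corrected both geometries and energies.

The hydrogen comes first. At the outset Cu4-H4 is 1.59 Å, at the top 1.61 Å. C1-H4 goes from 1.65 Å at the top to 1.10 Å at the finish. The alkene carbons follow. C2-C1 moves from 1.37 Å through 1.43 Å at the top to 1.53 Å. Cu4-C1 goes from 2.12 Å at the outset to 2.08 Å at the top and to 2.96 Å at the finish. Around the metal, the alkyl group is held through C2. Cu4-C2 is 2.00 Å at the finish. Cu4-P5 is 2.27 Å at the top and 2.29 Å at the finish.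

The energies complete the account. Numbers mean gas-phase electronic energy, counted from the starting form. The way up costs an activation barrier of 8.2 kcal/mol. The barrier comes from one starting conformer. The end lies 18.8 kcal/mol below the start, which leaves a barrier that comes to 27.0 kcal/mol for the way back. Electronic energies hold no zero-point energy, while a hydrogen moves in this step.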